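Bonds to make and break in `C[C@H:5]1[CH:1]=[C:7](c2ccc(Cl)cc2)[CH2:3][S:6]1(=O)=O>>C/[CH:5]=[CH:1]\[C:7](c1ccc(Cl)cc1)=[CH2:3].O=[S:6]=O`: C5-S6 and C3-S6 break, C5-C1 rises to a double bond, C7-C3 rises to a double bond, and C1-C7 drops to a single bond.

The step drawn here, read from left to right, is a cheletropic loss of sulfur dioxide from a 3-sulfolene to a diene.

The left side is one molecule, `C[C@H]1C=C(c2ccc(Cl)cc2)CS1(=O)=O`, a five-membered cyclic sulfone whose ring holds one sulfur and four carbons. The right side is two separate molecules: the open-chain diene `C=C(/C=C\C)c1ccc(Cl)cc1` and sulfur dioxide, `O=S=O`.

In the sulfone, S6 stands between C5 and C3 and carries two oxygens, each drawn with a double bond to sulfur. C5 carries a methyl group and one hydrogen. It is the molecule's one stereocentre, drawn with a defined configuration, and on the right it is an alkene carbon with that stereocentre gone. C1 carries one hydrogen. C7 carries the para-chlorophenyl group, joined through a ring carbon opposite the chlorine. C3 carries two hydrogens and ends as the terminal methylene of the diene.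

The diene's backbone runs C5, C1, C7, C3, with the aryl group on an inner carbon of that chain and the methyl group on an outer one. Its C5-C1 double bond is drawn cis: the methyl group on C5 and C7 on C1 stand on the same side of it.

Electronic energies in the gas phase are used throughout; by reaction energy is meant the difference between the separate, relaxed molecules of the two sides; one set of geometries, optimised at B3LYP-D3(BJ)/def2-SVP, serves both levels.

This step's reaction energy is 12.4 kcal/mol at B3LYP-D3(BJ)/def2-SVP and 16.5 kcal/mol at B3LYP-D3(BJ)/def2-TZVP; the shift is +4.1 kcal/mol.

For this class (493 counted steps), the shift has its median at +4.1 kcal/mol; +2.3 kcal/mol to +5.6 kcal/mol holds eight of ten; this step, one of those counted, lies inside that span.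

For a further step of this class, the estimate of the reaction energy at B3LYP-D3(BJ)/def2-TZVP is the value at B3LYP-D3(BJ)/def2-SVP plus 4.1 kcal/mol, give or take 1.8 kcal/mol (how far the span above reaches from its median); it is the shift's spread that the margin measures: how near either level comes to the true value is another matter.

On this step 12.4 kcal/mol plus 4.1 kcal/mol gives 16.5 kcal/mol, which is the value computed at B3LYP-D3(BJ)/def2-TZVP to the tenth.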